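The ring in which the bonds change comes out of this drawing: `CC/[N+:2]([O-:7])=[CH:8]/c1ccccc1.CO[C:4]#[CH:1]>>CC[N:2]1[O:7][CH:1]=[C:4](OC)[C@@H:8]1c1ccccc1`. At the saddle point the reacting atoms C8, N2, O7, C1 and C4 form a ring of five atoms. The step drawn here, read from left to right, is a 1,3-dipolar cycloaddition of a nitrone to an alkyne. What can be read from the structures alone? N2 carries the ethyl group and a positive formal charge, O7 a negative one, and C8 stands with the phenyl group. On the other partner, C4 bears the methoxy group and C1 bears a hydrogen. C8-C4 and O7-C1 are the two new bonds, C8-N2 drops to a single bond, and C1-C4 drops from a triple to a double bond. The drawing says nothing about energy, and a sceptic asks two things. How high is the saddle point, and does that height depend on the level used to compute it?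

The structures have to come from somewhere: the saddle point and the minima on both sides were optimised at B3LYP-D3(BJ)/def2-SVP. Unless something else is named, barriers are counted from the separated molecules and given in electronic energy, in the gas phase, at B3LYP-D3(BJ)/def2-SVP. What does the geometry's own level give? The saddle point stands at a 13.3 kcal/mol barrier at B3LYP-D3(BJ)/def2-SVP in the gas phase, in electronic energy, above the separated molecules. For the step as a whole, the calculation finds a reaction energy of -46.8 kcal/mol at B3LYP-D3(BJ)/def2-SVP in the gas phase, in electronic energy, between the separate, relaxed molecules of the two sides.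

Every further level is a single point on those same structures. What has to be known about each is its barrier, its reaction energy and its shift. Take B3LYP/def2-SVP next, with the basis set unchanged. This single point yields a 21.4 kcal/mol barrier at B3LYP/def2-SVP//B3LYP-D3(BJ)/def2-SVP in the gas phase, in electronic energy, above the separated molecules, and for the step it has a reaction energy of -39.0 kcal/mol at B3LYP/def2-SVP//B3LYP-D3(BJ)/def2-SVP in the gas phase, in electronic energy, between the separate, relaxed molecules of the two sides. How large is the shift? From B3LYP-D3(BJ)/def2-SVP to B3LYP/def2-SVP//B3LYP-D3(BJ)/def2-SVP the barrier, counted from the separated molecules, rises by 8.1 kcal/mol; both barriers are in electronic energy in the gas phase.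

Two levels remain, and each brings another functional and another basis set. What does M06-2X/def2-TZVP say of this saddle point? It returns a 19.7 kcal/mol barrier at M06-2X/def2-TZVP//B3LYP-D3(BJ)/def2-SVP in the gas phase, in electronic energy, above the separated molecules, and the step comes out with a reaction energy of -46.1 kcal/mol at M06-2X/def2-TZVP//B3LYP-D3(BJ)/def2-SVP in the gas phase, in electronic energy, between the separate, relaxed molecules of the two sides. Against the starting level, from B3LYP-D3(BJ)/def2-SVP to M06-2X/def2-TZVP//B3LYP-D3(BJ)/def2-SVP the barrier, counted from the separated molecules, rises by 6.4 kcal/mol; both barriers are in electronic energy in the gas phase.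

That leaves ωB97M-V/def2-TZVP. Here the saddle point has a 17.3 kcal/mol barrier at ωB97M-V/def2-TZVP//B3LYP-D3(BJ)/def2-SVP in the gas phase, in electronic energy, above the separated molecules, and the step has a reaction energy of -49.8 kcal/mol at ωB97M-V/def2-TZVP//B3LYP-D3(BJ)/def2-SVP in the gas phase, in electronic energy, between the separate, relaxed molecules of the two sides. What is the shift here? From B3LYP-D3(BJ)/def2-SVP to ωB97M-V/def2-TZVP//B3LYP-D3(BJ)/def2-SVP the barrier, counted from the separated molecules, rises by 4.0 kcal/mol; both barriers are in electronic energy in the gas phase.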